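`C=CC[N+:7](=[CH2:4])[O-:9].COC(=O)[CH:3]=[CH2:1]>>C=CC[N:7]1[CH2:4][CH2:1][C@H:3](C(=O)OC)[O:9]1`

`C=CC[N+:7](=[CH2:4])[O-:9].C1CC1[CH:3]=[CH2:1]>>C=CC[N:7]1[CH2:4][CH2:1][C@@H:3](C2CC2)[O:9]1`

As drawn, from left to right, either reaction is a 1,3-dipolar cycloaddition of a nitrone to an alkene.

The single change between the two structures lies on the alkene: the methoxycarbonyl member carries a methoxycarbonyl group on C3, and the cyclopropyl member carries a cyclopropyl group there. The nitrone is the same molecule in both reactions. Its nitrogen, N7, bears a formal positive charge and an allyl group; it is double-bonded to the methylene carbon C4 and singly bonded to O9, which bears a formal negative charge. The alkene partner is methyl acrylate in the methoxycarbonyl member and vinylcyclopropane in the cyclopropyl member; in each, C1 is the terminal methylene carbon and C3 the alkene carbon that holds the group. Two bonds form in each reaction: C4-C1 forms between the two methylene carbons, and O9-C3 forms between the oxygen and the substituted alkene carbon. C1-C3 drops to a single bond, and C4-N7 drops to a single bond. The changed group thus sits directly on an atom that takes part in a new bond. The allyl group stands outside the reacting atoms and keeps its double bond as drawn. Each product is a neutral five-membered ring of N7, C4, C1, C3 and O9, with the allyl group on N7 and the member's group on C3.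

All barriers here are electronic energies in the gas phase; one set of geometries, from B3LYP-D3(BJ)/def2-SVP, serves both levels; which barrier is the lower is said only for gaps over 1.0 kcal/mol; either member's barrier starts from the separated molecules. Each member's transition state is the endo one; the exo paths are not compared here.

At M06-2X/def2-TZVP one finds a barrier of 7.4 kcal/mol for the methoxycarbonyl member and of 13.7 kcal/mol for the cyclopropyl member: the methoxycarbonyl member has the lower barrier, by 6.3 kcal/mol.

The methoxycarbonyl member's barrier stands at 6.7 kcal/mol and the cyclopropyl member's at 12.8 kcal/mol at ωB97M-V/def2-TZVP, a gap of 6.1 kcal/mol with the methoxycarbonyl member as the lower.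

The change from M06-2X/def2-TZVP to ωB97M-V/def2-TZVP moves the methoxycarbonyl member's barrier by -0.7 kcal/mol and the cyclopropyl member's by -0.9 kcal/mol; taken as the cyclopropyl member's barrier less the methoxycarbonyl member's, the gap is +6.3 kcal/mol at M06-2X/def2-TZVP and +6.1 kcal/mol at ωB97M-V/def2-TZVP, a move of 0.2 kcal/mol.

Among 268 counted pairs that 330 reactions of the class form, a single barrier moves by a median of 0.7 kcal/mol, the gap of a pair by a median of 0.2 kcal/mol, signs left aside; eight of ten gaps stay within 0.5 kcal/mol; among the 170 pairs with a called gap at M06-2X/def2-TZVP the order is the same at ωB97M-V/def2-TZVP for 159, the other way round for none and too close to call for 11; this pair is one of those counted.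

With a further pair of the class in view, the gap at M06-2X/def2-TZVP stands for the gap at ωB97M-V/def2-TZVP, give or take 0.5 kcal/mol in eight cases of ten; a single barrier is another matter: its median move, 0.7 kcal/mol, is at least twice the gap's, 0.2 kcal/mol; these numbers leave aside how near either level comes to the truth.

This pair's gap moves by 0.2 kcal/mol, within the allowance of 0.5 kcal/mol; and the order stands: the lower barrier is the methoxycarbonyl member's at M06-2X/def2-TZVP and at ωB97M-V/def2-TZVP.

How often such an estimate holds was counted on some computed cases of the class; for further cases it may hold less often.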